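Read the substituents off the drawing: `CO[C@H:4]1[C:7](=O)[CH:6]=[C:5]1c1cccc([N+](=O)[O-])c1>>CO/[CH:4]=[C:5](\c1cccc([N+](=O)[O-])c1)[CH:6]=[C:7]=O`. In the reactant the methoxy group and one hydrogen sit on C4, the carbonyl oxygen on C7, a single hydrogen on C6, and a phenyl ring with a nitro group at its meta position on C5.

As drawn, from left to right, this step is an electrocyclic ring opening of a cyclobutenone to a vinylketene.

C4, C7, C6 and C5 make up the four-membered ring of the reactant, with a double bond between C6 and C5, and C4 is its one stereocentre. C7-C4 breaks: this is the single bond between the carbonyl carbon and the carbon with the methoxy group, and its loss opens the ring. In the same step C5-C4 rises to a double bond, C6-C5 drops to a single bond, and C7-C6 rises to a double bond. In the product C7 is the ketene carbon, with double bonds to C6 and to its oxygen. C4 is now an alkene carbon bearing the methoxy group and its hydrogen, and the stereocentre is gone. C5 is the branch point of the open chain, holding the aryl group and linking C4 to C6. As drawn, the methoxy group and the aryl group stand on the same side of the C5-C4 double bond, with C6 on the opposite side from the methoxy group.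

Each barrier stands above the reactant at its lowest located minimum; the geometries are those optimised in the gas phase, and a solvent model enters by single-point energies on them; barriers are told in electronic energy, at B3LYP-D3(BJ)/def2-SVP. For this step the calculation gives a barrier of 21.2 kcal/mol in the gas phase and of 21.7 kcal/mol in a conductor-like polarizable continuum model of toluene; that makes a shift of +0.5 kcal/mol. In the class as counted, 919 steps, the median of the shifts is +0.8 kcal/mol, and +0.3 kcal/mol to +1.1 kcal/mol is the span of eight in ten; this step is one of the counted; it lies within that span. If a further step of this class is in question, the estimate of the barrier in the conductor-like model of toluene is the value in the gas phase plus 0.8 kcal/mol; that estimate has a margin of 0.5 kcal/mol, the span's greatest distance from the median; that margin is on the change of medium alone; with 0.5 kcal/mol of margin on 0.8 kcal/mol, eight cases of ten share the sign of the shift, while its size runs from +0.3 kcal/mol to +1.1 kcal/mol. Worked through for this step, 21.2 kcal/mol plus 0.8 kcal/mol equals 22.0 kcal/mol, beside 21.7 kcal/mol computed in the conductor-like model of toluene; the two lie 0.3 kcal/mol apart, inside the margin; with nothing added the gap would be 0.5 kcal/mol.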